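Let us begin with what the two paths share, and you can read all of it off one drawing: `CC(C)(C)/[C:9]([CH:5]=[CH2:4])=[CH:6]/[CH:7]=[CH:1]\[CH3:11]`. Both paths start from this molecule. Go along the chain. C9 carries a tert-butyl group and a vinyl group made of C5 and C4, and C9 is double-bonded to C6. C6 is joined to C7, C7 is double-bonded to C1, and C1 carries the methyl carbon C11. What happens at the methyl group? In both paths C11 gives up H11, and H11-C11 breaks. C11-C1 rises to a double bond, C1-C7 drops to a single bond, C7-C6 rises to a double bond and C6-C9 drops to a single bond. Both products therefore hold a diene running from C6 to C11, with a methylene end at C11.

Where do the paths part? They part at the place where the hydrogen lands. Number the carbons from C11 and you will see that C9 is the fifth and C4 the seventh, and these give the two shifts their names. The one-five hydrogen shift to Z-alkene looks like this: `C=C/[C:9](C(C)(C)C)=[CH:6]\[CH:7]=[CH:1]/[CH3:11]>>C=C[C@@H:9](C(C)(C)C)/[CH:6]=[CH:7]\[CH:1]=[CH2:11]`. Here H11-C9 forms, and C9 ends up as a saturated carbon bearing the vinyl group, the tert-butyl group, C6 and the former H11. The one-seven hydrogen shift to EZ-alkenes looks like this: `CC(C)(C)/[C:9]([CH:5]=[CH2:4])=[CH:6]/[CH:7]=[CH:1]\[CH3:11]>>CC(C)(C)[C:9](=[CH:5]/[CH3:4])/[CH:6]=[CH:7]\[CH:1]=[CH2:11]`. Here H11-C4 forms, C9-C5 rises to a double bond, C5-C4 drops to a single bond, and C4 becomes a new methyl carbon.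

That leaves you with two questions. How far has the hydrogen travelled at each transition state? And how high is each barrier? When we speak of how far a bond has come, bond orders are Wiberg bond orders in the IAO basis, at B3LYP-D3(BJ)/def2-SVP.

Start with the shift to C9. For the hydrogen travelling between C11 and C9, the calculation finds 1.47 Å for H11-C9 and 1.43 Å for H11-C11 at the transition state of the one-five hydrogen shift to Z-alkene path. Which of the two bonds has come further? At the transition state of the one-five hydrogen shift to Z-alkene path, H11-C11 and H11-C9 are about equally far along. Now take the hydrogen travelling between C11 and C4, where the optimised structure has 1.38 Å for H11-C4 and 1.36 Å for H11-C11 at the transition state of the one-seven hydrogen shift to EZ-alkenes path. And the same question here? H11-C11 and H11-C4 are about equally far along at the transition state of the one-seven hydrogen shift to EZ-alkenes path. Where along its path does each saddle point stand? The transition state is central in both paths.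

Now for the energies: here the level is ωB97M-V/def2-TZVP//B3LYP-D3(BJ)/def2-SVP in the gas phase, energies are told in electronic energy and a barrier is measured from the reactant at its lowest located minimum, save where something else is named. How high is each barrier? Going from the one-five hydrogen shift to Z-alkene path to the one-seven hydrogen shift to EZ-alkenes path lowers the barrier in electronic energy above the reactant at its lowest located minimum at ωB97M-V/def2-TZVP//B3LYP-D3(BJ)/def2-SVP in the gas phase by 13.0 kcal/mol, from 41.9 kcal/mol to 28.9 kcal/mol. In this calculation, the one-seven hydrogen shift to EZ-alkenes path is favoured over the one-five hydrogen shift to Z-alkene path, of the paths computed. What about the products? Turn to them and you find that the reaction energy in electronic energy between the reactant and the product, each at its lowest located minimum at ωB97M-V/def2-TZVP//B3LYP-D3(BJ)/def2-SVP in the gas phase on the one-seven hydrogen shift to EZ-alkenes path, -1.4 kcal/mol, is lower than that on the one-five hydrogen shift to Z-alkene path, 3.0 kcal/mol. The geometries come with barriers of their own, and you can set them beside the first pair: the barrier in electronic energy above the reactant at its lowest located minimum at B3LYP-D3(BJ)/def2-SVP in the gas phase on the one-seven hydrogen shift to EZ-alkenes path, 21.7 kcal/mol, is lower than that on the one-five hydrogen shift to Z-alkene path, 39.1 kcal/mol.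

What do the two saddle points have in common, bond by bond? The two paths are about the same in the mean share of their change in bond order that the two forming and breaking bonds have made and the synchronicity, all at the transition state. Where, then, do they differ? Look at the bond that both paths break: H11-C11 at the transition state of the one-seven hydrogen shift to EZ-alkenes path, 1.36 Å, is shorter than that bond at the transition state of the one-five hydrogen shift to Z-alkene path, 1.43 Å. Does the H11-C11 distance at the transition state go along with the barrier?

In this pair the lower barrier in electronic energy above the reactant at its lowest located minimum at ωB97M-V/def2-TZVP//B3LYP-D3(BJ)/def2-SVP in the gas phase goes with the shorter H11-C11 distance at the transition state.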